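What can be read off the drawing alone? The reactant `[n:9]1[n:8][cH:7][o:6][cH:3]1` is a five-membered ring. It holds one oxygen, O6, two neighbouring nitrogens, N8 and N9, and two carbons, C3 and C7, each bearing a single hydrogen. O6 sits between the two carbons. C7 is bonded to N8, and C3 is bonded to N9. The product `[N-:9]([N+:8]#[CH:7])[CH:3]=[O:6]` is an open chain. In it C7 stands at one end, drawn with a triple bond to a formally positive N8. N9 carries the formal negative charge, and C3 with O6 is drawn as a formyl group on N9.

Which bond has to go? O6-C7 breaks, and that opens the ring.

What would one make of this with no number at hand? The forecaster reasoned that the stretch of the ring bond would cost both a sigma bond and the delocalisation of the ring. It thought that the new multiple bonds would pay back only part of that cost. On the height of the barrier, the forecaster concluded that it should be large. The forecaster argued that the reverse closure should face only a small barrier, so the saddle point was expected late on the path. The forecaster pictured the electronic reorganisation as running along with the one stretch, so it expected a path in one stage.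

Before any figure can be weighed, what do the figures mean? On the energies, what follows is electronic energy at B3LYP-D3(BJ)/def2-SVP in the gas phase wherever nothing else is named, with each barrier counted from the minimum at the reactant end of the path. On the bonding measures, bond orders are Wiberg bond orders in the IAO basis and charges are IAO charges.

Where do O6 and C7 stand at the reactant end of the change? In the calculation, 1% into the stretch of the path in which the bonds change, the electronic energy at B3LYP-D3(BJ)/def2-SVP in the gas phase stands at 2.0 kcal/mol above the minimum at the reactant end of the path; O6-C7 is 1.43 Å long (bond order 1.03).

The next thing to look at is the same pair of atoms near the top of the profile. There, 74% into that stretch the energy stands at 42.6 kcal/mol; O6-C7 is 2.33 Å long (bond order 0.24).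

Where on this stretch is the saddle point itself? The computed path answers that the transition state lies at 72% of the stretch of the path in which the bonds change. The blind forecast that the transition state would be late holds: judged by how far the bond changes have come, the transition state is late.

Does the profile hold any pause on the way? As to its shape, the forecast that the path would run in one stage holds: the path runs in one stage.

How high is the climb from ring to saddle point? The optimised structures yield a 42.6 kcal/mol barrier in electronic energy above the minimum at the reactant end of the path at B3LYP-D3(BJ)/def2-SVP in the gas phase. How does a second functional on the same geometries see it? It returns a 49.4 kcal/mol barrier in electronic energy above the minimum at the reactant end of the path at ωB97M-V/def2-TZVP//B3LYP-D3(BJ)/def2-SVP in the gas phase. Turning to the height: the blind forecast of 52.0 kcal/mol for the barrier in electronic energy above the minimum at the reactant end of the path at B3LYP-D3(BJ)/def2-SVP in the gas phase was 9.4 kcal/mol too high.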